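In `COC(=O)[C:7]#[N+:2][N-:8]C` the end carbon C7 bears an ester group, the end nitrogen N8 bears a methyl group, and N2 stands between them. In `COC(=O)C[C:1]#[C:3]C` the triple bond joins C3, which bears a methyl group, to C1, which bears a methylene group that carries an ester group. The whole reaction is `COC(=O)[C:7]#[N+:2][N-:8]C.COC(=O)C[C:1]#[C:3]C>>COC(=O)C[c:1]1[c:7](C(=O)OC)[n:2][n:8](C)[c:3]1C`. The step drawn here, read from left to right, is a 1,3-dipolar cycloaddition of a nitrile imine to an alkyne. Two bonds form, C7-C1 and N8-C3. At the transition state the reacting atoms form a ring of five atoms. The product `COC(=O)Cc1c(C(=O)OC)nn(C)c1C` has a five-membered ring, and that ring carries all the groups named above.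

What can these groups say about the height of the barrier? The forecaster reasoned that the ester group on C7 should lower the empty orbital of the dipole and make it a better acceptor. The forecaster reasoned that an alkyne with only alkyl groups should pair well with that acceptor carbon. It expected a cost from the methyl group on C3. It also expected a cost from bending the linear backbone of the dipole. Both costs should push the barrier up. For the other end of the step, the forecaster reasoned that a nitrile imine should start high in energy. It expected the product to gain from its aromatic ring and from two strong new sigma bonds.

Unless something else is named, an energy here is an electronic energy at ωB97M-V/def2-TZVP on geometries from B3LYP-D3(BJ)/def2-SVP in the gas phase and a barrier is counted from the separated molecules. The calculation finds an 8.3 kcal/mol barrier above the separated molecules, in electronic energy at ωB97M-V/def2-TZVP//B3LYP-D3(BJ)/def2-SVP in the gas phase. The blind forecast of 13.0 kcal/mol for the barrier in electronic energy above the separated molecules at ωB97M-V/def2-TZVP//B3LYP-D3(BJ)/def2-SVP in the gas phase turned out 4.7 kcal/mol too high.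

One saddle point can carry several barrier values, each tied to its level of theory. On the geometries optimised at B3LYP-D3(BJ)/def2-SVP, the saddle point's and those of the minima on both sides, the barrier in electronic energy above the separated molecules in the gas phase comes to 3.4 kcal/mol at B3LYP-D3(BJ)/def2-SVP, 7.6 kcal/mol at B3LYP-D3(BJ)/def2-TZVP, 8.0 kcal/mol at M06-2X/6-311+G(d,p), 5.9 kcal/mol at M06-2X/6-31G(d) and 8.3 kcal/mol at ωB97M-V/def2-TZVP. Each value can also be read as a shift from the level that supplied the geometries. With a change of basis set alone, with B3LYP-D3(BJ)/def2-SVP as the reference, B3LYP-D3(BJ)/def2-TZVP//B3LYP-D3(BJ)/def2-SVP gives a barrier, counted from the separated molecules, that is 4.2 kcal/mol higher, in electronic energy in the gas phase. With a change of both functional and basis set, with B3LYP-D3(BJ)/def2-SVP as the reference, M06-2X/6-311+G(d,p)//B3LYP-D3(BJ)/def2-SVP gives a barrier, counted from the separated molecules, that is 4.6 kcal/mol higher, in electronic energy in the gas phase, and with B3LYP-D3(BJ)/def2-SVP as the reference, M06-2X/6-31G(d)//B3LYP-D3(BJ)/def2-SVP gives a barrier, counted from the separated molecules, that is 2.5 kcal/mol higher, in electronic energy in the gas phase.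

The step leads on to the pyrazole ring of the product. The path ends with a -109.3 kcal/mol reaction energy between the minima at the two ends of the path, in electronic energy at ωB97M-V/def2-TZVP//B3LYP-D3(BJ)/def2-SVP in the gas phase. The geometry's own level returns a -103.8 kcal/mol reaction energy between the minima at the two ends of the path, in electronic energy at B3LYP-D3(BJ)/def2-SVP in the gas phase. The step also carries a -117.4 kcal/mol reaction energy between the separate, relaxed molecules of the two sides, in electronic energy at ωB97M-V/def2-TZVP//B3LYP-D3(BJ)/def2-SVP in the gas phase. The blind forecast of -78.0 kcal/mol for the reaction energy in electronic energy between the separate, relaxed molecules of the two sides at ωB97M-V/def2-TZVP//B3LYP-D3(BJ)/def2-SVP in the gas phase turned out 39.4 kcal/mol too high.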